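`C[S@:5](=[O:6])[CH2:7][CH2:1]c1ccc(Br)cc1`

One bond has to be made here and two have to be broken: H1-O6 forms, H1-C1 breaks and C7-S5 breaks. The step as drawn is `C[S@:5](=[O:6])[CH2:7][CH2:1]c1ccc(Br)cc1>>C[S:5][OH:6].Brc1ccc([CH:1]=[CH2:7])cc1`. The step drawn here, read from left to right, is a sulfoxide syn elimination.

Read the starting material from the sulfur end. S5 carries a methyl group, the oxygen O6 and the methylene carbon C7, and it is drawn as a stereocentre. C7 is joined to C1, and C1 carries the hydrogen H1 and a benzene ring with a bromine opposite the chain. Nothing else stands on the left of the arrow, so H1 has to reach O6 within the one molecule. On the right there are two molecules. One is the small sulfur fragment, where S5 keeps its methyl group and O6 now carries the former H1. The other is the alkene, with the ring still on C1 and C7 as its terminal methylene carbon. C1-C7 rises to a double bond in the drawing, and S5-O6 drops to a single bond. The methyl group and the bromine are drawn alike on both sides.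

What I want from the calculation is plain: where the barrier lies on the way, how high the barrier is, and how the bonds at H1 move. Two conventions come with the numbers. Unless something else is named, an energy here is an electronic energy at B3LYP-D3(BJ)/def2-SVP in the gas phase, and a barrier is counted from the minimum at the reactant end of the path. The bond orders are of Wiberg's kind, in the IAO basis.

Look at H1 between C1 and O6, and at C7-S5, which ties the sulfur to the chain: at 25% of the stretch of the path in which the bonds change the electronic energy at B3LYP-D3(BJ)/def2-SVP in the gas phase is 14.1 kcal/mol above the minimum at the reactant end of the path, with H1-O6 at 1.66 Å (bond order 0.13), H1-C1 at 1.13 Å (0.77), C7-S5 at 2.19 Å (0.69).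

Where does the transition state lie? The transition state lies at 43% of the stretch of the path in which the bonds change.

How high is the barrier? The calculation gives a 21.8 kcal/mol barrier in electronic energy above the minimum at the reactant end of the path at B3LYP-D3(BJ)/def2-SVP in the gas phase. Beside that number stands a 32.5 kcal/mol barrier in electronic energy above the minimum at the reactant end of the path at ωB97M-V/def2-TZVP//B3LYP-D3(BJ)/def2-SVP in the gas phase.

Do H1-C1 and H1-O6 change together or one after the other? Along the path H1-C1 and H1-O6 change together. H1-C1 and H1-O6 are about equally far along at the transition state.

And C7-S5, the bond that frees the sulfur from the chain? C7-S5 is half changed at 46% of the stretch of the path in which the bonds change.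

How far have the three bonds got at the top of the barrier? The three forming and breaking bonds have made 49% of their change in bond order at the transition state, on average: by that measure (under 40% early, over 60% late) it is central; where it lies on the way, in per cent of the stretch, is another measure. Along the path the bonds change in one stage.

Look again at H1, with C1 on one side and O6 on the other, and at C7-S5, now past the barrier: at 50% of the stretch of the path in which the bonds change the electronic energy at B3LYP-D3(BJ)/def2-SVP in the gas phase is 18.4 kcal/mol above the minimum at the reactant end of the path, with H1-O6 at 1.06 Å (bond order 0.65), H1-C1 at 1.59 Å (0.21), C7-S5 at 2.35 Å (0.35).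

At 50% of that stretch the path is not yet at its end: the energy there lies 17.7 kcal/mol above the minimum at the product end of the path. The calculation puts the overall balance at a reaction energy in electronic energy between the minima at the two ends of the path at B3LYP-D3(BJ)/def2-SVP in the gas phase that comes to 0.7 kcal/mol. A basis as small as def2-SVP describes oxidised sulfur poorly. With the geometries unchanged, a better level, ωB97M-V/def2-TZVP, gives this step a reaction energy of +10.4 kcal/mol.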